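`Fc1ccc([C:8]#[N+:4][N-:3][C:5](C2CC2)=[O:9])cc1`

C8-O9 is the one bond that has to be made, and the drawing marks no bond that has to break. A sceptic checks that against the structures, the reactant on the left and the product on the right: `Fc1ccc([C:8]#[N+:4][N-:3][C:5](C2CC2)=[O:9])cc1>>Fc1ccc(-[c:8]2[o:9][c:5](C3CC3)[n:3][n:4]2)cc1`. Read the left side atom by atom. C8 carries the fluorophenyl ring and is drawn with a triple bond to N4. N4 bears a formal positive charge, and its neighbour N3 bears a formal negative charge. N3 is joined to C5, which carries the cyclopropyl ring and is drawn with a double bond to O9. Count the neighbours of O9: on the left it has C5 alone, on the right it has C5 and C8. The formal charges are gone on the right.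

The product holds a five-membered ring with two nitrogens, two carbons and one oxygen. N3 and N4 stand side by side in that ring, with C5 next to N3 and C8 next to N4. The cyclopropyl ring stays on C5 and the fluorophenyl ring stays on C8. On the right, C8-N4, C5-O9 and N3-C5 stand in the ring.

As drawn, from left to right, this step is a ring closure of an N-acyl nitrile imine to a 1,3,4-oxadiazole.

The drawing gives no distance, energy or bond order for any of these atoms. Those have to come from the calculation. First the ground rules: what follows is electronic energy at B3LYP-D3(BJ)/def2-SVP in the gas phase, with each barrier counted from the minimum at the reactant end of the path, wherever nothing else is named. Likewise, charges are IAO charges and bond orders are Wiberg bond orders in the IAO basis.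

Take C8 and O9. How far apart do they stand at the opening of the stretch in which the bonds change? The point at 1% of the stretch of the path in which the bonds change has an electronic energy at B3LYP-D3(BJ)/def2-SVP in the gas phase of 4.7 kcal/mol above the minimum at the reactant end of the path, with 2.58 Å for C8-O9 (bond order 0.10).

Along the path the bonds change in one stage.

Stay with the pair C8 and O9, and trust no single point. Where does the transition state lie? The transition state is reached at 29% of the stretch of the path in which the bonds change. How high does it stand? The path has a barrier of 6.1 kcal/mol at B3LYP-D3(BJ)/def2-SVP in the gas phase, in electronic energy, above the minimum at the reactant end of the path. Beside it stands a barrier of 4.8 kcal/mol at ωB97M-V/def2-TZVP//B3LYP-D3(BJ)/def2-SVP in the gas phase, in electronic energy, above the minimum at the reactant end of the path. How much of the bond change has come by then? Judged by how far the bond change has come at the transition state, 16% (under 40% early, over 60% late), the transition state is early; the per cent of the stretch says where it lies on the way, which is another measure.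

And C8-O9 at the middle of the stretch: what are its length and its order there? The point at 50% of the stretch of the path in which the bonds change has an electronic energy at B3LYP-D3(BJ)/def2-SVP in the gas phase of 4.2 kcal/mol above the minimum at the reactant end of the path, with 2.07 Å for C8-O9 (bond order 0.40).

The path goes on beyond the point at 50% of that stretch: the energy there is still 36.1 kcal/mol above the minimum at the product end of the path. The step as a whole has a reaction energy of -31.9 kcal/mol at B3LYP-D3(BJ)/def2-SVP in the gas phase, in electronic energy, between the minima at the two ends of the path. On the same geometries the more reliable ωB97M-V/def2-TZVP gives this step a reaction energy of -41.0 kcal/mol.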